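Two bonds have to be made and two broken in `C[S:2]c1ccc(Cl)cc1.C1CC1[C:4](=[O:9])[O:5][OH:6]>>C[S@@:2](c1ccc(Cl)cc1)=[O:6].C1CC1[C:4]([OH:9])=[O:5]`: S2-O6 and H6-O9 form, O6-H6 and O6-O5 break. The step drawn here, read from left to right, is an oxidation of a sulfide or thiophene at sulfur by a peracid.

What is the sulfide? In `C[S:2]c1ccc(Cl)cc1`, S2 carries two carbon groups and no hydrogen: a methyl group on one side and a benzene ring on the other. The ring bears a chlorine atom para to S2. Neither group has a bond that changes in this step, and S2 stays bonded to both.

What does the peracid bring? The molecule `[O:9]=[C:4]([O:5][OH:6])C1CC1` is built on a cyclopropane ring, three carbon atoms joined in a triangle. One of these ring carbons bears C4. C4 is double-bonded to O9 and single-bonded to O5. O5 is bonded to O6, and O6 carries H6. O6-O5 is the one oxygen-oxygen bond in either reactant, and the cyclopropane ring has no bond that changes.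

Where do the atoms of that chain go? O6 parts from both of its neighbours, O5 and H6, and is bonded to S2 alone on the product side. The former H6 is bonded to O9, an oxygen of the same molecule as O5. At C4, the bond C4-O5 rises to a double bond and C4-O9 drops to a single bond.

What is new in the products? The sulfoxide `C[S@:2](=[O:6])c1ccc(Cl)cc1` has S2 bearing O6, drawn as a double bond, with a defined configuration drawn at sulfur. The carboxylic acid `[O:5]=[C:4]([OH:9])C1CC1` has its hydroxyl group at O9.

Both barriers are electronic energies in the gas phase, counted from the separated molecules, on geometries from B3LYP-D3(BJ)/def2-SVP. Between B3LYP-D3(BJ)/def2-SVP and ωB97M-V/def2-TZVP this step's barrier moves by +11.1 kcal/mol: from 5.6 kcal/mol to 16.7 kcal/mol. For that change the class's median is +10.6 kcal/mol over 68 steps computed alike; eight of ten lie between +9.8 kcal/mol and +12.3 kcal/mol; this step lies inside that span. In eight of ten or more of these steps the class's median, added to the barrier at B3LYP-D3(BJ)/def2-SVP, gave the barrier at ωB97M-V/def2-TZVP to within 1.7 kcal/mol: on a next step of the class computed alike allow for that much. This step's own sum, 16.2 kcal/mol, misses its barrier at ωB97M-V/def2-TZVP by 0.5 kcal/mol: within the allowance; without the median added the miss is 11.1 kcal/mol; this step is itself among the 68 steps counted.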